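The molecule is a saturated four-membered ring of three carbons and one nitrogen, with a methyl group on one ring carbon and an amino group on the neighbouring ring carbon. It splits into an enamine and a methylene imine: `C[C@H:9]1[NH:7][CH2:3][C@@H:2]1N>>C/[CH:9]=[CH:2]/N.[NH:7]=[CH2:3]`. C2-C3 breaks and C9-N7 breaks.

Where the path ends, the product molecules lie side by side in one complex.

In the order reactant end of the path, transition state, product end, the bonds that change have these Wiberg orders (IAO basis, at B3LYP-D3(BJ)/def2-SVP): C2-C3 0.99, 0.39, 0.01; C9-N7 0.99, 0.27, 0.01; C2-C9 0.97, 1.15, 1.80; C3-N7 1.01, 1.22, 2.03.

A synchronicity of 1 would mean that the bonds that form or break (C2-C3 and C9-N7) have all gone through the same share of their change in bond order at the transition state; it is 0.91, and the bonds that only change their order are not counted in it.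

In e, and once more in the order reactant end of the path, transition state, product end, the labelled atoms bear these IAO charges, at B3LYP-D3(BJ)/def2-SVP: C2 0.00, -0.18, -0.04; C9 0.02, 0.11, -0.21; N7 -0.42, -0.63, -0.41; C3 -0.13, 0.02, -0.08.

N7 is the ring nitrogen, bonded to one hydrogen, to the methyl-bearing carbon and to the ring methylene group; the largest shift toward negative charge among the labelled atoms on the way to the transition state is N7's: 0.21 e.

C3 is that ring methylene carbon, placed between the nitrogen and the carbon with the amino group; among the labelled atoms C3 has become more positive by 0.15 e on the way to the transition state, more than any other.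

Signs left aside, there is more charge on the labelled atoms at the transition state than at the reactant end of the path or at the product end.

Reactant end of the path, transition state, product end: in that order, the sum of the Wiberg orders of the changing bonds that end at one atom: N7 (C9-N7 and C3-N7): 2.00, 1.49, 2.04, the transition state's the lowest of the three; C3 (C2-C3 and C3-N7): 2.00, 1.61, 2.04, the transition state's the lowest of the three.

For the opening of the ring at C2-C3 and C9-N7 the calculation gives an 83.0 kcal/mol barrier in electronic energy above the minimum at the reactant end of the path at ωB97M-V/def2-TZVP//B3LYP-D3(BJ)/def2-SVP in the gas phase.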